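`C/[CH:7]=[C:8](N)\[C:3](C)=[CH:6]\O`

What has to be made here, and what has to give way? C6-C7 forms. That is the only new bond, and drawn bonds are rearranged around it. C8-C7 drops to a single bond, C8-C3 rises to a double bond, and C3-C6 drops to a single bond. The starting material is `C/[CH:7]=[C:8](N)\[C:3](C)=[CH:6]\O`, an open chain of four labelled carbons. C7 carries a methyl group, C8 the amino group, C3 a second methyl group, and C6 the hydroxyl group. The product is `C[CH:7]1[CH:6](O)[C:3](C)=[C:8]1N`. C7 and C6 are the two ends of the chain, so joining them closes a ring of four atoms, and the four reacting atoms make up that same ring at the transition state.

A list of bonds says nothing about how the change unfolds. Three things have to be known. How long is C6-C7 at successive places on the path, and what does the molecule pay in energy there? Where on the path does the transition state lie? How high is it?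

A bond order means nothing until its kind is fixed: the bond orders are of Wiberg's kind, in the IAO basis. An energy likewise needs its convention: energies are given in electronic energy at B3LYP-D3(BJ)/def2-SVP in the gas phase, unless something else is named, and a barrier is counted from the minimum at the reactant end of the path.

Look at the start of the stretch, at the two chain ends C6 and C7. The calculation gives that at 1% of the stretch of the path in which the bonds change the electronic energy at B3LYP-D3(BJ)/def2-SVP in the gas phase is 10.9 kcal/mol above the minimum at the reactant end of the path, with C6-C7 at 2.72 Å (bond order 0.09).

Does the path hold more than one episode? According to the calculation, the path runs in one stage. That leaves the summit to be located. On this the calculation finds that the transition state lies at 61% of the stretch of the path in which the bonds change. What does the ring-closing contact look like at that place? There, at 61% of the stretch of the path in which the bonds change the electronic energy at B3LYP-D3(BJ)/def2-SVP in the gas phase is 33.7 kcal/mol above the minimum at the reactant end of the path, with C6-C7 at 2.20 Å (bond order 0.48). How is such a position to be classed? By the calculation's own measure, judged by how far the bond changes have come, the transition state is central. And where does the new bond pass the midpoint of its own change? The calculation finds that C6-C7 reaches half of its change at 61% of the stretch of the path in which the bonds change.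

One functional with one basis set is a thin footing for a height, so the question of how high deserves two answers side by side. For the ring closure the calculation gives a barrier of 33.7 kcal/mol in electronic energy above the minimum at the reactant end of the path at B3LYP-D3(BJ)/def2-SVP in the gas phase. Single-point energies on the same geometries give a barrier of 35.4 kcal/mol in electronic energy above the minimum at the reactant end of the path at ωB97M-V/def2-TZVP//B3LYP-D3(BJ)/def2-SVP in the gas phase.

What remains is the product side of the summit. The thing to watch is again the distance between C6 and C7, together with its bond order and the energy that goes with them. The calculation gives that at 76% of the stretch of the path in which the bonds change the electronic energy at B3LYP-D3(BJ)/def2-SVP in the gas phase is 29.7 kcal/mol above the minimum at the reactant end of the path, with C6-C7 at 2.00 Å (bond order 0.69).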